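`C/[N:1]=[N+:3](\C)[N-:8]C(=O)C(F)(F)F.C[C:2]#[CH:4]>>C[N:1]1[N:3](C)[N:8](C(=O)C(F)(F)F)[C:2](C)=[CH:4]1`

`C/[N:1]=[N+:3](\C)[N-:8]C(=O)C(F)(F)F.N#CC[C:2]#[CH:4]>>C[N:1]1[N:3](C)[N:8](C(=O)C(F)(F)F)[C:2](CC#N)=[CH:4]1`

As drawn, from left to right, either reaction is a 1,3-dipolar cycloaddition of an azimine to an alkyne.

The single change between the two structures lies on the alkyne: the methyl member carries a methyl group on C2, and the cyanomethyl member carries a cyanomethyl group there, a methylene carbon bonded to C2 and bearing the cyano group. The other partner is identical in both members: an azimine, a chain of the three nitrogens N1, N3 and N8. N1 bears a methyl group and is drawn double-bonded to N3; N3 bears the second methyl group and the formal positive charge; N8 bears the formal negative charge and a trifluoroacetyl group, attached through its carbonyl carbon. In the alkyne, C4 is the terminal carbon, with one hydrogen, and C2 is the internal carbon, triple-bonded to C4.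

In both members two bonds form, N1-C4 and N8-C2, and they close the ring. N1-N3 drops to a single bond. C4-C2, a triple bond in the alkyne, is a double bond in the product. As drawn, no bond breaks. The varied group stands directly on C2, an atom that gains a bond in the reaction.

Each product is a neutral ring of five atoms, N1, N3, N8, C2 and C4, with three adjacent nitrogens. The methyl groups remain on N1 and N3, the trifluoroacetyl group on N8, and the varied group on C2.

The barriers are given in electronic energy, all of them at B3LYP-D3(BJ)/def2-SVP; no structure is optimised anew in the solvent model: the geometries are the gas-phase ones; gaps of 1.0 kcal/mol or less are left uncalled; for either member a barrier is the height above the separated molecules.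

For the methyl member the barrier in the gas phase is 6.0 kcal/mol, for the cyanomethyl member it is 2.1 kcal/mol: the cyanomethyl member has the lower barrier, by 3.9 kcal/mol.

In a conductor-like polarizable continuum model of acetonitrile the barrier is 11.8 kcal/mol for the methyl member and 9.1 kcal/mol for the cyanomethyl member; the gap is 2.7 kcal/mol, and the lower barrier is the cyanomethyl member's.

Between the gas phase and the conductor-like model of acetonitrile the two barriers move by +5.8 kcal/mol (the methyl member) and +7.0 kcal/mol (the cyanomethyl member); the gap, the cyanomethyl member's barrier less the methyl member's, goes from -3.9 kcal/mol to -2.7 kcal/mol: a move of 1.2 kcal/mol.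

For the 354 pairs counted in this class, which 297 reactions make up, the sizes of the moves have these medians: 3.7 kcal/mol for a barrier, 1.1 kcal/mol for a gap; for eight of ten gaps the move is 2.1 kcal/mol or less; of the 213 pairs whose gap is called in the gas phase, the order in the conductor-like model of acetonitrile is the same in 173, the reverse in 2 and too close to call in 38; this pair is one of those counted.

When a further pair of the class is taken up, the gap in the conductor-like model of acetonitrile is usually found within 2.1 kcal/mol of the gap in the gas phase; a barrier by itself moves by 3.7 kcal/mol in the median, at least twice as far as a gap (1.1 kcal/mol); the 2.1 kcal/mol comes from the spread of the gaps' moves and says nothing of the error of the continuum model.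

For this pair the gap's move is 1.2 kcal/mol: within the 2.1 kcal/mol that covers eight cases of ten; the pair's order holds: the cyanomethyl member has the lower barrier in the gas phase and in the conductor-like model of acetonitrile.

How often such an estimate holds was counted on some computed cases of the class; for further cases it may hold less often.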